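`COC(=O)[C:9]1=[C:1](c2c(F)c(F)c(F)c(F)c2F)[N:3](C)[C:8](=[O:2])[C:5]1=[O:4]`

Let us start with the drawing on the board. We have a five-membered ring holding one nitrogen. N3 carries a methyl group and is bonded to C1 and C8. C1 carries a pentafluorophenyl group, C9 carries the methyl ester group, and C8 and C5 are two neighbouring ring carbonyl carbons, with O2 on C8 and O4 on C5. The step we want to talk through reads `COC(=O)[C:9]1=[C:1](c2c(F)c(F)c(F)c(F)c2F)[N:3](C)[C:8](=[O:2])[C:5]1=[O:4]>>COC(=O)[C:9](/[C:1](c1c(F)c(F)c(F)c(F)c1F)=[N:3]/C)=[C:5]=[O:4].[C-:8]#[O+:2]`. The step drawn here, read from left to right, is a loss of carbon monoxide from a pyrrole-2,3-dione to an imidoylketene.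

So C8 leaves the ring with its oxygen: N3-C8 breaks and C8-C5 breaks. N3-C1 rises to a double bond, C5-C9 rises to a double bond, C8-O2 rises to a triple bond, and C9-C1 drops to a single bond. How high is the saddle point of this step? And which number do we mean when we say "the barrier"?

Unless something else is named, an energy here is an electronic energy at ωB97M-V/def2-TZVP on geometries from B3LYP-D3(BJ)/def2-SVP in the gas phase, and a barrier is counted from the reactant at its lowest located minimum. For this step the calculation finds a barrier of 41.0 kcal/mol in electronic energy above the reactant at its lowest located minimum at ωB97M-V/def2-TZVP//B3LYP-D3(BJ)/def2-SVP in the gas phase.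

Now we change the kind of energy, one term at a time. Next on the board goes a barrier of 37.7 kcal/mol in electronic energy with zero-point energy above the reactant at its lowest located minimum at ωB97M-V/def2-TZVP//B3LYP-D3(BJ)/def2-SVP in the gas phase. The enthalpy of activation is the difference in enthalpy between the saddle point and the reactant, each with its vibrational and thermal energy added to the electronic energy. For this saddle point we write a barrier of 38.4 kcal/mol in enthalpy above the reactant at its lowest located minimum at ωB97M-V/def2-TZVP//B3LYP-D3(BJ)/def2-SVP in the gas phase. Moving on to free energy, the calculation has a barrier of 36.4 kcal/mol in free energy (harmonic, 1 atm) above the reactant at its lowest located minimum at ωB97M-V/def2-TZVP//B3LYP-D3(BJ)/def2-SVP in the gas phase. The low modes get their own treatment in a barrier of 36.9 kcal/mol in free energy (low modes after Grimme, 1 atm) above the reactant at its lowest located minimum at ωB97M-V/def2-TZVP//B3LYP-D3(BJ)/def2-SVP in the gas phase. The standard state is the last thing we vary, and here the board carries a barrier of 36.4 kcal/mol in free energy (harmonic, 1 M) above the reactant at its lowest located minimum at ωB97M-V/def2-TZVP//B3LYP-D3(BJ)/def2-SVP in the gas phase and a barrier of 36.9 kcal/mol in free energy (low modes after Grimme, 1 M) above the reactant at its lowest located minimum at ωB97M-V/def2-TZVP//B3LYP-D3(BJ)/def2-SVP in the gas phase.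

From where do we count? The path itself starts at a minimum at the reactant end, and that minimum is a zero of its own. Counted from there, we have a barrier of 41.1 kcal/mol in electronic energy above the minimum at the reactant end of the path at ωB97M-V/def2-TZVP//B3LYP-D3(BJ)/def2-SVP in the gas phase.

Where does the step lead? The step ends with a 23.7 kcal/mol reaction energy in electronic energy between the minima at the two ends of the path at ωB97M-V/def2-TZVP//B3LYP-D3(BJ)/def2-SVP in the gas phase. We note also a 33.1 kcal/mol reaction energy in electronic energy between the minima at the two ends of the path at B3LYP-D3(BJ)/def2-SVP in the gas phase.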